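Read the groups off the drawing: `O=CC[S:6][O:5][CH2:1][C:2]#[CH:9]>>O=CC[S@@:6]([CH:9]=[C:2]=[CH2:1])=[O:5]`. The step drawn here, read from left to right, is a [2,3]-sigmatropic rearrangement of a propargylic sulfenate to an allenyl sulfoxide. On the left, S6 carries two groups: O5 and a methylene whose neighbour is an aldehyde carbon. O5 links sulfur to C1, a second methylene, and C1 is bonded to C2 of a triple bond that ends in C9, a carbon with one hydrogen. On the right, O5 is bonded to S6 alone, as the sulfoxide oxygen, and C9 is the new third group on sulfur. C9, C2 and C1 make up an allene that ends in a methylene at C1. The new bond is C9-S6, and C1-O5 is lost. O5-S6 rises to a double bond, C2-C1 rises to a double bond, and the triple bond C9-C2 becomes a double bond. Sulfur is drawn with a defined configuration in the product. S6, O5, C1, C2 and C9 make up the ring of five atoms at the transition state. One set of geometries, optimised at B3LYP-D3(BJ)/def2-SVP, serves both levels; each reaction energy is taken between the reactant and the product, each at its lowest located minimum; the energies are electronic, in the gas phase. The reaction energy of this step is 5.2 kcal/mol at B3LYP-D3(BJ)/def2-SVP, -2.6 kcal/mol at ωB97M-V/def2-TZVP; that is a shift of -7.8 kcal/mol; the reaction energy's sign turns between the two levels. Within the class, over 89 counted steps, the median shift is -7.8 kcal/mol and eight of ten fall between -9.2 kcal/mol and -6.7 kcal/mol; this step is among those counted and lies inside that span. On a further step of the class, its reaction energy at B3LYP-D3(BJ)/def2-SVP less 7.8 kcal/mol stands for the one at ωB97M-V/def2-TZVP; 1.4 kcal/mol is the margin, as far as that span reaches from the median; the margin is on the shift between the two levels alone, not on how accurate either level is. On this step 5.2 kcal/mol less 7.8 kcal/mol gives -2.6 kcal/mol, which is the value computed at ωB97M-V/def2-TZVP to the tenth.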